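`C[CH3:3].C[N:7](C)[C:9](=O)O`

Look at what sits on the reacting atoms as drawn. You have ethane, where C3 carries a methyl group and three hydrogens, one of them H3. You also have dimethylcarbamic acid, where N7 carries two methyl groups and C9, while C9 carries a doubly bonded oxygen and a hydroxyl group. Here is the reaction: `C[CH3:3].C[N:7](C)[C:9](=O)O>>C[NH:7]C.C[CH2:3][C:9](=O)O`. A carbon-carbon bond forms, a hydrogen-nitrogen bond forms, a carbon-hydrogen bond breaks and a carbon-nitrogen bond breaks: this pattern the step shares with the other members of its class, steps that start from two molecules, all from a public data set, all recomputed alike. The sorting looks at the changing bonds and at which of them share an atom, at nothing beyond in the molecules; the members hold up to 10 non-hydrogen atoms.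

Now put your finger on the labels. Which atom does H3 leave? It leaves C3: C3-H3 breaks. Where does H3 end up? On N7, which bears no hydrogen in the acid as drawn: N7-H3 forms. And C9? N7-C9 breaks, and C9-C3 forms, a new carbon-carbon bond. How many atoms take part in these four changes? You count C3, H3, N7 and C9, and at the saddle point these reacting atoms form a ring of four atoms. Neither reactant carries a formal charge. What is new in the products? You get dimethylamine, with the former H3 on N7, and propanoic acid, with C3 on C9.

Barriers from the separated molecules, in electronic energy, in the gas phase, on geometries optimised at B3LYP-D3(BJ)/def2-SVP. -0.1 kcal/mol: by so much this step's barrier moves from M06-2X/def2-TZVP, 83.0 kcal/mol, to ωB97M-V/def2-TZVP, 82.9 kcal/mol. Its class, 130 steps computed alike, has a median of 0.0 kcal/mol for that change, with eight of ten from -0.9 kcal/mol to +0.5 kcal/mol: this step lies inside that span. In the median the class hardly moves, by 0.0 kcal/mol: what matters is the allowance; take the barrier at M06-2X/def2-TZVP of a next step computed alike and add the median of its class; the barrier at ωB97M-V/def2-TZVP should lie within 0.9 kcal/mol of that: in the class itself that held for eight of ten or more of the steps. Two distances for this step: 0.1 kcal/mol between its barriers at M06-2X/def2-TZVP and at ωB97M-V/def2-TZVP as they stand, 0.1 kcal/mol once the median is added (83.0 kcal/mol): the latter is within the allowance. This step is itself among the 130 steps counted.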